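`c1ccc(O[C:8](/[CH:4]=[CH:9]\[CH:6]=[CH2:2])=[CH2:7])cc1>>c1ccc(O[C:8]2=[CH:4][CH:9]=[CH:6][CH2:2][CH2:7]2)cc1`

`CNC(=O)[C:8](/[CH:4]=[CH:9]\[CH:6]=[CH2:2])=[CH2:7]>>CNC(=O)[C:8]1=[CH:4][CH:9]=[CH:6][CH2:2][CH2:7]1`

Read from left to right, both reactions drawn here are of one class: each is a 6 pi electrocyclic ring closure.

Single change between the two drawings: the group on C8. The phenoxy member has a phenoxy group there, joined through its oxygen; the methylcarbamoyl member has a methylcarbamoyl group, joined through its carbonyl carbon, with a methyl on the amide nitrogen. Everything else in the drawings is identical. Each reactant is an open chain of six carbons, running C7, C8, C4, C9, C6, C2, with double bonds drawn at C8-C7, C9-C4 and C2-C6, so each is a triene carrying one substituent. C2 and C7 are the methylene ends of the chain. In both reactions C2-C7 forms, and this new bond closes the ring. No bond breaks as drawn. C8-C7 drops to a single bond, C9-C4 drops to a single bond, and C2-C6 drops to a single bond. C4-C8 rises to a double bond, and C6-C9 rises to a double bond. The changed group sits directly on C8, a reacting atom, and C8 is next to C7, one end of the new bond. Each product is a six-membered carbocycle. It is a cyclohexadiene with methylene carbons at C2 and C7 and the group still on C8.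

The two barriers have one kind of zero: the reactant at its lowest located minimum; at 1.0 kcal/mol or less a gap counts as too close to call; electronic energy and the gas phase hold for every barrier here; one set of geometries, from B3LYP-D3(BJ)/def2-SVP, serves both levels.

For the phenoxy member the barrier at M06-2X/def2-TZVP is 29.5 kcal/mol, for the methylcarbamoyl member it is 28.2 kcal/mol; the gap is 1.3 kcal/mol, and the lower barrier is the methylcarbamoyl member's.

At ωB97M-V/def2-TZVP one finds a barrier of 29.3 kcal/mol for the phenoxy member and of 28.3 kcal/mol for the methylcarbamoyl member: the two lie 1.0 kcal/mol apart, too close to call.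

Between M06-2X/def2-TZVP and ωB97M-V/def2-TZVP the two barriers move by -0.2 kcal/mol (the phenoxy member) and +0.1 kcal/mol (the methylcarbamoyl member); the gap, the methylcarbamoyl member's barrier less the phenoxy member's, goes from -1.3 kcal/mol to -1.0 kcal/mol: a move of 0.3 kcal/mol.

Over 108 counted pairs, made of 88 reactions of this class, barriers move by 0.2 kcal/mol in the median, gaps by 0.3 kcal/mol, each taken without its sign; in eight of ten pairs the gap moves by 0.4 kcal/mol at most; where the gap is called at M06-2X/def2-TZVP, in 64 pairs, the order holds at ωB97M-V/def2-TZVP in 50, turns in none and is too close to call in 14; this pair is among those counted.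

With a further pair of the class in view, the gap at ωB97M-V/def2-TZVP is usually found within 0.4 kcal/mol of the gap at M06-2X/def2-TZVP; against a gap's 0.3 kcal/mol, a barrier's own median move is 0.2 kcal/mol: no more; how true either level is lies outside these numbers.

With 0.3 kcal/mol, the move of this pair's gap lies within the 0.4 kcal/mol that eight of ten keep; the order of the two is called at M06-2X/def2-TZVP and too close to call at ωB97M-V/def2-TZVP.

How often such an estimate holds was counted on some computed cases of the class; for further cases it may hold less often.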